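A: Start with the drawing, `[CH2:6]=[CH:8]/[CH:4]=[CH:2]\[CH:1]=[CH:9]\c1cccc(Cl)c1`. A chain of six carbons runs C9, C1, C2, C4, C8, C6. C9 carries the chlorophenyl ring, with the chlorine meta to the chain. C6 is a plain methylene end with nothing else on it.

B: And the product?

A: It is `Clc1cccc([C@@H:9]2[CH:1]=[CH:2][CH:4]=[CH:8][CH2:6]2)c1`. The two chain ends are joined, so a six-membered ring closes. C6-C9 forms. C6-C8, C4-C2 and C1-C9 each drop to a single bond. C8-C4 and C2-C1 each rise to a double bond. Nothing breaks.

B: What would somebody say who had only these drawings?

A: The forecaster reasoned that six pi electrons would shift around a cycle while the chain ends join. It expected the aryl group on C9 to change the barrier only slightly, and it thought the chlorine should act too remotely to count. So the forecaster assumed a barrier typical of such ring closures.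

B: And the location of the saddle point?

A: The forecaster pictured the new bond as still long there and the pi system as only partly localized, so it expected a central transition state. It argued that there would be only one bond event, with the electron shift coupled to it, so the path should run in a single stage.

B: Then let us walk the path. Conventions, please.

A: For all that comes, the level is B3LYP-D3(BJ)/def2-SVP in the gas phase and the energies are given in electronic energy, unless something else is named; a barrier is counted from the minimum at the reactant end of the path. Also, the bond orders are of Wiberg's kind, in the IAO basis.

B: Where do the chain ends stand when the changes are a quarter along?

A: Look at the gap between C6 and C9: 25% into the stretch of the path in which the bonds change, the electronic energy at B3LYP-D3(BJ)/def2-SVP in the gas phase stands at 15.3 kcal/mol above the minimum at the reactant end of the path; C6-C9 is 2.52 Å long (bond order 0.16).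

B: How high is the top?

A: The calculation finds a barrier in electronic energy above the minimum at the reactant end of the path at B3LYP-D3(BJ)/def2-SVP in the gas phase that comes to 18.8 kcal/mol. Single points on the same geometries yield a barrier in electronic energy above the minimum at the reactant end of the path at ωB97M-V/def2-TZVP//B3LYP-D3(BJ)/def2-SVP in the gas phase that comes to 21.2 kcal/mol.

B: That settles the height.

A: On the height, the blind forecast of 30.0 kcal/mol for the barrier in electronic energy above the minimum at the reactant end of the path at B3LYP-D3(BJ)/def2-SVP in the gas phase came out 11.2 kcal/mol too high.

B: Where along the bond changes does that top sit?

A: In the computed path the transition state lies at 46% of the stretch of the path in which the bonds change. The blind forecast that the transition state would be central does not hold: judged by how far the bond changes have come, the transition state is early.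

B: Now the far end. What does the ring bond look like once the changes are all but over?

A: Again the pair C6 and C9 is the thing to watch: 99% into the stretch of the path in which the bonds change, the electronic energy at B3LYP-D3(BJ)/def2-SVP in the gas phase stands at 5.6 kcal/mol below the minimum at the reactant end of the path; C6-C9 is 1.69 Å long (bond order 0.93).

B: Any pause or second phase between those points?

A: Regarding the shape of the path, the blind forecast that the path would run in one stage holds: the path runs in one stage.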